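The bonds to be made in `O=[C:3]=[C:6](Cl)Cl.CC(C)(Br)[C:9]#[CH:7]>>CC(C)(Br)[C:9]1=[CH:7][C:3](=O)[C:6]1(Cl)Cl` are C6-C9 and C3-C7. C3 carries the oxygen of `O=[C:3]=[C:6](Cl)Cl` and C6 its two chlorines; C7 is the terminal carbon of the alkyne `[CH:7]#[C:9]C(C)(C)Br` and C9 the inner one. C6-C3 drops to a single bond, and C7-C9 goes from triple to double as drawn. The product `CC(C)(Br)C1=CC(=O)C1(Cl)Cl` holds a four-membered ring.

The bromine in this reaction sits on the carbon bonded to C9, and the bonds of that carbon stay unchanged in the drawing. The other member of the pair has a trifluoromethyl group on that same carbon, in `[CH:7]#[C:9]C(C)(C)C(F)(F)F`, and its partner is again `O=[C:3]=[C:6](Cl)Cl`. The point of exchange is next to a reacting atom, C9, and C7 lies beyond it. What does this exchange do to the barrier? Does it touch C6-C9, the bond at the neighbouring atom, or C3-C7 at the other end of the alkyne?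

For the energies below, unless something else is named, barriers are counted from the separated molecules and given in electronic energy, in the gas phase, at ωB97M-V/def2-TZVP//B3LYP-D3(BJ)/def2-SVP. For this pair, from the trifluoromethyl member to the bromo member the barrier in electronic energy above the separated molecules at ωB97M-V/def2-TZVP//B3LYP-D3(BJ)/def2-SVP in the gas phase goes down by 2.6 kcal/mol, from 16.7 kcal/mol to 14.1 kcal/mol.

The transition states come next, and by bond order is meant the Wiberg bond order in the IAO basis, by charge the IAO charge, at B3LYP-D3(BJ)/def2-SVP. C9 is the atom next to the exchanged group, and the bond it forms is C6-C9. How long is that bond at each saddle point? C6-C9 at the transition state of the trifluoromethyl member, 2.87 Å, is shorter than that bond at the transition state of the bromo member, 2.91 Å. The other new bond closes between C3 and the terminal carbon C7. What distance does C3-C7 show? C3-C7 at the transition state of the bromo member, 1.86 Å, is longer than that bond at the transition state of the trifluoromethyl member, 1.78 Å. Which of the two new bonds has come further within each member? C3-C7 is further along than C6-C9 at the transition state of the bromo member, and at the transition state of the trifluoromethyl member, C6-C9 is less advanced than C3-C7. Along the path, the transition state is early in both members. The four reacting carbons carry charges as well, and the two members are about the same in the charge on C6, the charge on C3, the charge on C7 and the charge on C9, all at the transition state.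

The step ends at the ring products `CC(C)(Br)[C:9]1=[CH:7][C:3](=O)[C:6]1(Cl)Cl` and `CC(C)([C:9]1=[CH:7][C:3](=O)[C:6]1(Cl)Cl)C(F)(F)F`. The reaction energy in electronic energy between the separate, relaxed molecules of the two sides at ωB97M-V/def2-TZVP//B3LYP-D3(BJ)/def2-SVP in the gas phase for the trifluoromethyl member, -56.5 kcal/mol, and that for the bromo member, -57.2 kcal/mol, are about the same. A second pair of barriers stands beside the first: the barrier in electronic energy above the separated molecules at B3LYP-D3(BJ)/def2-SVP in the gas phase for the bromo member, 7.9 kcal/mol, is lower than that for the trifluoromethyl member, 9.7 kcal/mol. Does the C3-C7 distance at the transition state go along with the barrier here?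

In this pair the lower barrier in electronic energy above the separated molecules at ωB97M-V/def2-TZVP//B3LYP-D3(BJ)/def2-SVP in the gas phase goes with the longer C3-C7 distance at the transition state.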